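Notes to self, structures first: `Clc1ccc([CH:8]=[N+:6]=[N-:4])cc1.FC(F)C[C:7]#[CH:9]>>FC(F)C[C:7]1=[CH:9][C@H:8](c2ccc(Cl)cc2)[N:6]=[N:4]1`. C8 is the carbon end of the diazo group and carries the para-chlorophenyl group and one hydrogen. N4 is the far end of that group, with N6 between the two. On the alkyne, C9 is the terminal carbon with its hydrogen, while C7 carries a methylene that leads to the difluoromethyl end. Two new bonds are needed: C8-C9 forms and N4-C7 forms. C8-N6 drops to a single bond and C9-C7 drops to a double bond. The product is a ring of five atoms.

As drawn, from left to right, this step is a 1,3-dipolar cycloaddition of a diazo compound to an alkyne.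

The forecaster reasoned that conjugation with the aryl group would make the dipole somewhat less reactive. The forecaster reasoned that the fluorines would lower the alkyne orbitals a little and help the carbon end of the dipole attack C9. The forecaster judged a terminal alkyne to be a less reactive partner than strained or activated alkenes. The forecaster expected a barrier like those of concerted additions between unactivated partners. For the whole step the forecaster expected energy to be released, since a strong alkyne pi bond and a weakly bound dipole would give way to two new sigma bonds in a ring. Loss of the aryl conjugation at C8 should cost only a little.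

Now the numbers: unless something else is named, barriers are counted from the separated molecules and given in electronic energy, in the gas phase, at ωB97M-V/def2-TZVP//B3LYP-D3(BJ)/def2-SVP. The calculation places the saddle point at a barrier that comes to 15.7 kcal/mol in electronic energy above the separated molecules at ωB97M-V/def2-TZVP//B3LYP-D3(BJ)/def2-SVP in the gas phase. On the height of this climb, the blind forecast of 18.0 kcal/mol for the barrier in electronic energy above the separated molecules at ωB97M-V/def2-TZVP//B3LYP-D3(BJ)/def2-SVP in the gas phase came out 2.3 kcal/mol too high.

Next, the kind of energy. Zero-point energy is the vibrational energy a molecule keeps even in its lowest state. Putting in that term brings a barrier that comes to 16.7 kcal/mol in electronic energy with zero-point energy above the separated molecules at ωB97M-V/def2-TZVP//B3LYP-D3(BJ)/def2-SVP in the gas phase. Enthalpy comes next, with a barrier that comes to 16.3 kcal/mol in enthalpy above the separated molecules at ωB97M-V/def2-TZVP//B3LYP-D3(BJ)/def2-SVP in the gas phase. The move to free energy brings a barrier that comes to 29.0 kcal/mol in free energy (harmonic, 1 atm) above the separated molecules at ωB97M-V/def2-TZVP//B3LYP-D3(BJ)/def2-SVP in the gas phase. The treatment of the low modes gives a barrier that comes to 30.4 kcal/mol in free energy (low modes after Grimme, 1 atm) above the separated molecules at ωB97M-V/def2-TZVP//B3LYP-D3(BJ)/def2-SVP in the gas phase. The switch of standard state brings a barrier that comes to 27.1 kcal/mol in free energy (harmonic, 1 M) above the separated molecules at ωB97M-V/def2-TZVP//B3LYP-D3(BJ)/def2-SVP in the gas phase.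

Now keep the geometries and change the level: the barrier in electronic energy above the separated molecules in the gas phase, always with the saddle point and the minima on both sides as optimised at B3LYP-D3(BJ)/def2-SVP, comes to 11.8 kcal/mol at B3LYP-D3(BJ)/def2-SVP, 17.4 kcal/mol at B3LYP/6-31G(d), 15.5 kcal/mol at M06-2X/6-311+G(d,p), 13.7 kcal/mol at PBE0-D3(BJ)/def2-TZVP and 15.7 kcal/mol at ωB97M-V/def2-TZVP.

Solvent goes in at the end: the barrier, counted from the separated molecules, rises by 1.3 kcal/mol on the way from the gas phase into a conductor-like polarizable continuum model of toluene, at B3LYP-D3(BJ)/def2-SVP, in electronic energy. In the same way, the barrier, counted from the separated molecules, rises by 2.3 kcal/mol on the way from the gas phase into a conductor-like polarizable continuum model of acetonitrile, at B3LYP-D3(BJ)/def2-SVP, in electronic energy.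

Where does the step lead? The step carries a -54.4 kcal/mol reaction energy in electronic energy between the separate, relaxed molecules of the two sides at ωB97M-V/def2-TZVP//B3LYP-D3(BJ)/def2-SVP in the gas phase. The blind forecast of -38.0 kcal/mol for the reaction energy in electronic energy between the separate, relaxed molecules of the two sides at ωB97M-V/def2-TZVP//B3LYP-D3(BJ)/def2-SVP in the gas phase came out 16.4 kcal/mol too high. The path carries a -49.6 kcal/mol reaction energy in electronic energy between the minima at the two ends of the path at ωB97M-V/def2-TZVP//B3LYP-D3(BJ)/def2-SVP in the gas phase.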